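A: The first drawing, `C1C(c2c3ccc[cH:10][c:4]3[c:3](-[n:1]3[c:5]4c(n[c:7]3[S:2]CC(Nc3c(Br)cc(C(=O)N)cc3)=O)cnc([n:8]4)Cl)[cH:9]c2)C1`, compound P, has a naphthalene ring system carrying a cyclopropyl group, and its C3 is bonded to N1 of a five-membered ring fused to a six-membered ring.

B: The second, `S([c:18]1[c:11](-[c:14]2[c:12]3c(cc[cH:13]2)cccc3)[s:17]nn1)[CH2:15]C(Nc1c(Br)cccc1)=O`, compound Q, also has a naphthalene ring system, but here C14 is bonded to C11 of a lone five-membered ring, with S17 as the neighbour of C11.

A: The step, each time, is a biaryl-type turn through the plane.

B: Both axes join a naphthalene to a five-membered ring, and in both a side chain hangs from that ring through a sulfur atom. They differ at the end of the axis on the five-membered ring: a ring nitrogen in compound P, a ring carbon in compound Q. The five-membered ring also shares an edge with a second ring in compound P alone.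

A: Behind structures and energies stands OrbMol v2, a neural network potential.

B: Start with compound P, then. Around N1-C3 of compound P, C4 belongs to a fused ring, C9 bears a hydrogen, C7 bears a sulfur substituent and C5 belongs to a fused ring. In the flat form of compound P C7 lines up with C9, and C5 with C4.

A: How far does the ring pair turn? The twist of one ring against the other of compound P reads 6° at the transition state, against about 70° before the turn and about 75° after the turn. The torsion C7-N1-C3-C4 of compound P measures 169° at the transition state.

B: Now the contacts. At the saddle point, where C7 of compound P meets C9, S2···H9 is down to 2.20 Å. Where C5 of compound P passes C4, the nearest approach is N8···H10 at 2.14 Å.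

A: And the axis itself? N1-C3 of compound P moves from 1.43 Å through 1.45 Å at the transition state to 1.43 Å. The angle C7-N1-C3 of compound P moves from 127° through 125° at the saddle to 127°.

B: Now compound Q. Around C11-C14 of compound Q, C18 bears a sulfur substituent, S17 is bare, C12 belongs to a fused ring and C13 bears a hydrogen. Going through the plane brings C18 of compound Q past C13 and S17 past C12.

A: Its turn reads like this. Before the turn the twist of one ring against the other of compound Q is about 65°, at the saddle point 2°, after the turn about 70°. On the edge where C18 of compound Q faces C13, the closest contact at the saddle point is H15···H13 at 2.28 Å.

B: The potential approximates ωB97M-V with def2-TZVPD.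

A: What do the energies say?

B: Barriers count from the first minimum, as gas-phase electronic energy.

A: The calculation finds a barrier of 25.0 kcal/mol for compound P.

B: A single starting conformer stands behind each barrier.

A: The second calculation shows a barrier of 10.9 kcal/mol for compound Q.

B: Compound Q passes over a barrier 14.1 kcal/mol lower than that of compound P.

A: And the ends of each path? The end of compound P lies at 0.1 kcal/mol against the start, which counts as level. The end minus the start of compound Q comes to 0.5 kcal/mol, and the two count as level.

B: A single saddle point was located in each molecule, and more may exist.

A: Compound P also carries a chlorine on its six-membered ring, and its side chain ends in a different aryl group.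

B: These are different molecules, so a gap in barrier need not come from the axis alone.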